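Let us start at the reactant end, where the two partners lie side by side and every bond is still as drawn. On the left of the board we have `C/[N+:1]([CH2-:5])=[CH:8]\C#N`. N1 carries the positive formal charge, a methyl group, the methylene carbon C5 with its negative formal charge, and a double bond to C8. C8 in turn holds one hydrogen and the cyano group. On the right we have `Cl[C:9]#[CH:6]`, a triple bond between C9, which bears the chlorine, and C6, which bears the hydrogen.

Now the product, `C[N:1]1[CH2:5][CH:6]=[C:9](Cl)[C@@H:8]1C#N`. It is a five-membered ring. Going round it we meet N1, C5, C6, C9 and C8, and then we are back at nitrogen. Reading the two drawings against each other, C8-C9 forms and C5-C6 forms. The triple bond C9-C6 is drawn as a double bond in the ring, and the double bond N1-C8 as a single bond. The chlorine stays on C9 and the cyano group stays on C8, so these two substituents end up on neighbouring ring carbons.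

That leaves us with questions. How high is the climb? Where on the way does the top lie? Do the two new carbon-carbon bonds change together, or one after the other? And how does the energy stand once both are near their final lengths?

We need conventions before any number goes on the board. For the energies, barriers are counted from the complex of the two partners; unless something else is named they are given in electronic energy, in the gas phase, at B3LYP-D3(BJ)/def2-SVP. For the bonds, the bond orders are of Wiberg's kind, in the IAO basis.

We begin with the height. At the level of the geometries the calculation gives a barrier in electronic energy above the complex of the two partners at B3LYP-D3(BJ)/def2-SVP in the gas phase that comes to 5.3 kcal/mol. Beside it we write the second level, which yields a barrier in electronic energy above the complex of the two partners at ωB97M-V/def2-TZVP//B3LYP-D3(BJ)/def2-SVP in the gas phase that comes to 6.4 kcal/mol.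

Where does this top sit? In the computed path the transition state lies at 26% of the stretch of the path in which the bonds change. What does the path look like as a whole? We find that the path runs in one stage.

Now we walk on past the top and keep our eyes on the two gaps, the one between C8 and C9 and the one between C5 and C6. We stop at a point in the middle of the stretch and look at both lengths and both bond orders side by side: 48% into the stretch of the path in which the bonds change, the electronic energy at B3LYP-D3(BJ)/def2-SVP in the gas phase stands at 2.5 kcal/mol below the complex of the two partners; C8-C9 is 2.22 Å long (bond order 0.45), C5-C6 is 2.17 Å long (0.53).

The two ends of the ylide carry different groups, hydrogens alone on C5, a cyano group on C8, and the two alkyne carbons differ as well. What is the sequence of the two closures? On that, along the path C5-C6 and C8-C9 change together.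

What remains is the product end. There we look once again at the same two distances, now inside what is drawn as the ring, and at the energy that goes with them: 97% into the stretch of the path in which the bonds change, the electronic energy at B3LYP-D3(BJ)/def2-SVP in the gas phase stands at 61.5 kcal/mol below the complex of the two partners; C8-C9 is 1.64 Å long (bond order 0.90), C5-C6 is 1.59 Å long (0.96).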